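I read the drawing. The dipole is `c1ccc([C:3]#[N+:4][CH2-:5])cc1`. A phenyl ring sits on C3, N4 stands in the middle, and C5 is a methylene end. One alkene is `N#CC[CH:1]=[CH2:2]`, and the other is `CO[CH:1]=[CH2:2]`. In both, C2 is a methylene end and C1 carries the group that varies. That group is cyanomethyl in one member and methoxy in the other. The change sits right on an atom that gains a bond. The whole step for the cyanomethyl member is `c1ccc([C:3]#[N+:4][CH2-:5])cc1.N#CC[CH:1]=[CH2:2]>>N#CC[C@@H:1]1[C:3](c2ccccc2)=[N:4][CH2:5][CH2:2]1`. Two bonds form, C3-C1 and C5-C2, while C1-C2 drops to a single bond and C3-N4 drops from a triple to a double bond. The product `N#CC[C@H]1CCN=C1c1ccccc1` has a five-membered ring.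

What would a forecaster make of this from the structures alone? The forecaster pictured this dipole as electron-rich. It reasoned that such a dipole would pair best with an electron-poor alkene. The forecaster judged that the cyano group would pull only mildly through its methylene. It expected the methoxy lone pair to push density into the alkene and weaken the donation from the dipole. It argued that the orientation making C3-C1 would be a mismatch for the methoxy alkene. It thought the cyanomethyl alkene would carry no such penalty. The forecaster concluded that the cyanomethyl member would have the lower barrier by a clear gap.

What follows is electronic energy at ωB97M-V/def2-TZVP on geometries from B3LYP-D3(BJ)/def2-SVP in the gas phase, with each barrier counted from the separated molecules, wherever nothing else is named. The blind forecast that the cyanomethyl member would have the lower barrier holds: the barrier in electronic energy above the separated molecules at ωB97M-V/def2-TZVP//B3LYP-D3(BJ)/def2-SVP in the gas phase for the cyanomethyl member, 3.3 kcal/mol, is lower than that for the methoxy member, 9.5 kcal/mol. Between the two members, the barrier in electronic energy above the separated molecules at ωB97M-V/def2-TZVP//B3LYP-D3(BJ)/def2-SVP in the gas phase of the methoxy member lies 6.2 kcal/mol above that of the cyanomethyl member. On the size of that gap, the blind forecast of 5.0 kcal/mol for the gap by which the cyanomethyl member would lie below the other, both barriers taken in electronic energy above the separated molecules at ωB97M-V/def2-TZVP//B3LYP-D3(BJ)/def2-SVP in the gas phase, came out 1.2 kcal/mol too small, which counts as a hit. I check the same pair at the level of the geometries. The barrier in electronic energy above the separated molecules at B3LYP-D3(BJ)/def2-SVP in the gas phase for the cyanomethyl member, 0.2 kcal/mol, is lower than that for the methoxy member, 5.7 kcal/mol.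

Now each transition state. Bond orders are Wiberg bond orders in the IAO basis and charges are IAO charges, at B3LYP-D3(BJ)/def2-SVP. The transition state is early in both members. The group stands on C1. The bond at that atom is C3-C1, and its partner is C5-C2. I ask how far each has come in the cyanomethyl member. C5-C2 and C3-C1 are about equally far along at the transition state of the cyanomethyl member. I ask the same of the methoxy member. At the transition state of the methoxy member, C3-C1 and C5-C2 are about equally far along. Side by side, the two members are about the same in the mean share of their change in bond order that the two forming bonds have made, the charge on C3, the charge on C5 and the synchronicity, all at the transition state.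

I look at the far end of the step. The reaction energy in electronic energy between the separate, relaxed molecules of the two sides at ωB97M-V/def2-TZVP//B3LYP-D3(BJ)/def2-SVP in the gas phase for the methoxy member, -73.2 kcal/mol, is higher than that for the cyanomethyl member, -78.5 kcal/mol.

I turn to the alkene carbons. C1 carries the group. The charge on C1 at the transition state of the cyanomethyl member, -0.15 e, is more negative than that at the transition state of the methoxy member, 0.05 e. C2 is the other end. The charge on C2 at the transition state of the methoxy member, -0.40 e, is more negative than that at the transition state of the cyanomethyl member, -0.32 e. Does the charge on C2 go along with the barrier here?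

In this pair the lower barrier in electronic energy above the separated molecules at ωB97M-V/def2-TZVP//B3LYP-D3(BJ)/def2-SVP in the gas phase goes with the less negative charge on C2 at the transition state.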